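Exam question: follow the reaction `c1coc([C:5]2=[CH:2][CH2:1][CH2:13][CH:3]=[CH:11]2)c1.Cl[C:6]#[CH:8]>>c1coc(-[c:5]2[cH:11][cH:3][cH:13][cH:1][cH:2]2)c1.Cl[CH:6]=[CH2:8]` from left to right, name the bonds that change, and state how high the barrier is.

As drawn, from left to right, this step is a transfer of two hydrogens from a cyclohexadiene to an alkyne, drawn as one step.

At the reactant end of the path, the two molecules stand as drawn. One of them is `c1coc([C:5]2=[CH:2][CH2:1][CH2:13][CH:3]=[CH:11]2)c1`, a six-membered ring with two double bonds, C5-C2 and C3-C11. C5 carries the five-membered oxygen ring. C1 is joined to C2, C13 is joined to C3, and C1 and C13 are neighbours in the ring. C1 holds H1 and C13 holds H13, and each of these two carbons holds one further hydrogen. The other molecule is `Cl[C:6]#[CH:8]`, with chlorine on C6, one hydrogen on C8, and a triple bond C8-C6.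

Comparing the two sides of the drawing gives the changes. Two bonds break, H1-C1 and C13-H13, and two form, H1-C8 and H13-C6. H1 passes from C1 to C8, and H13 passes from C13 to C6. Each alkyne carbon takes one hydrogen, so C8-C6, triple in `C#CCl`, is double in `C=CCl`. The six-membered ring ends as a benzene ring in `[cH:13]1[cH:3][cH:11][c:5](-c2ccco2)[cH:2][cH:1]1`, and C5 still carries the oxygen ring.

Unless something else is named, an energy here is an electronic energy at B3LYP-D3(BJ)/def2-SVP in the gas phase and a barrier is counted from the complex of the two partners. By bond order is meant the Wiberg bond order in the IAO basis.

The atoms to watch along the path are H1 and H13, with the four bonds that they make. 27% into the stretch of the path in which the bonds change, the electronic energy at B3LYP-D3(BJ)/def2-SVP in the gas phase stands at 22.8 kcal/mol above the complex of the two partners; H1-C8 is 1.74 Å long (bond order 0.12), H13-C6 is 1.76 Å long (0.11), H1-C1 is 1.13 Å long (0.80), C13-H13 is 1.13 Å long (0.82).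

Where does the transition state lie? The transition state comes at 44% of the stretch of the path in which the bonds change.

How far have the bond changes come there? Judged by how far the bond changes have come at the transition state, 31% on average (under 40% early, over 60% late), the transition state is early; the per cent of the stretch says where it lies on the way, which is another measure.

How high is the transition state? The climb comes out as a barrier that comes to 27.0 kcal/mol in electronic energy above the complex of the two partners at B3LYP-D3(BJ)/def2-SVP in the gas phase. Beside it stands a barrier that comes to 36.5 kcal/mol in electronic energy above the complex of the two partners at ωB97M-V/def2-TZVP//B3LYP-D3(BJ)/def2-SVP in the gas phase.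

Do the bonds change together or one after the other? Along the path H1-C8 and H13-C6 change together, and along the path H1-C1 and C13-H13 change together.

How do the bonds at each hydrogen stand at the transition state? H1-C1 and H1-C8 are about equally far along at the transition state, and C13-H13 and H13-C6 are about equally far along at the transition state.

The path runs in one stage.

The atoms to look at next are C8 and C6, the two carbons that receive H1 and H13. 95% into the stretch of the path in which the bonds change, the electronic energy at B3LYP-D3(BJ)/def2-SVP in the gas phase stands at 32.7 kcal/mol below the complex of the two partners; H1-C8 is 1.09 Å long (bond order 0.90), H13-C6 is 1.07 Å long (0.87), H1-C1 is 1.95 Å long (0.04), C13-H13 is 1.75 Å long (0.07).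

At 95% of that stretch the path is not yet at its end: the energy there lies 28.7 kcal/mol above the minimum at the product end of the path. The calculation gives a reaction energy that comes to -61.4 kcal/mol in electronic energy between the minima at the two ends of the path at B3LYP-D3(BJ)/def2-SVP in the gas phase.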